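How high is the barrier of the step in which an ethene unit and an aryl ring share a palladium atom? The answer begins with the drawing.

`[Pd+:3]<-1(<-[CH2:5]=[CH2:2]1)(<-[P:1](C)(C)C)(<-[P:4](C)(C)C)[c:6]1cccc(c1)N(c1c2c([nH]c(C)c2C)ncn1)C>>[Pd+:3]<-12(<-[P:4](C)(C)C)(<-[P:1](C)(C)C)<-[c:6]3([cH]1ccc(c3)N(C)c1c3c([nH]c(C)c3C)ncn1)[CH2:2][CH2:5]2`

A neural network potential named OrbMol v2 provided energies and geometries. An arrow in the drawing marks a ligand atom that lends electrons to the metal, and arrows from neighbouring carbons stand together for one side-on hold. In kind, the step is an insertion of an alkene into a bond between cationic palladium and an aryl carbon. In the starting complex Pd3 bears two trimethylphosphine ligands. The remaining places on Pd3 hold the ethene unit C5-C2, through both of its carbons, and a six-membered aromatic ring through C6. At the carbon meta to C6, that ring bears a nitrogen with a methyl group. The same nitrogen is bonded to a pyrimidine ring, which is fused to a pyrrole ring carrying methyl groups on its carbons and a hydrogen on its nitrogen. In the drawing C6-C2 forms while Pd3-C2 breaks, Pd3-C6 loosens and C5-C2 drops from a double to a single bond. In the final form, the chain C5-C2 joins Pd3 to C6 of the ring.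

The drawing leaves several questions open. Does the ethene unit have to turn before it meets C6? The alkene starts in the plane of the other ligands, so no turn from an upright form is in the barrier. Which groups stand opposite each other on the metal? At the start C6 stands across Pd3 from P4, at the end C5 from P1; rearranged forms were left out. How does the ring stay attached once C6 has its new partner? At the end the ring that moved is held side-on by Pd3, through C6 and a neighbouring carbon, drawn as two arrows. What accompanies the charge? The whole is a cation with one charge, computed without a counterion.

The shape follows at the three points. C6-C2 goes from 2.60 Å through 2.06 Å at the saddle point to 1.52 Å. C5-C2 moves from 1.35 Å in the first minimum to 1.41 Å at the saddle point and to 1.52 Å in the second minimum. Pd3-C6 is 2.05 Å in the first minimum and 2.15 Å at the saddle point. Pd3-C2 is 2.37 Å in the first minimum, 2.32 Å in the transition structure and 2.72 Å in the second minimum. Pd3-C5 is 2.12 Å in the transition structure and 2.07 Å in the second minimum. In the first minimum the angle C6-Pd3-C5 is 105°, at the saddle point 92°. Pd3-P4 is 2.41 Å in the first minimum, 2.32 Å in the transition structure and 2.24 Å in the second minimum. In the first minimum Pd3-P1 is 2.30 Å, at the transition state 2.35 Å, in the second minimum 2.41 Å.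

OrbMol v2 was fitted to ωB97M-V/def2-TZVPD; a small network trained at this level on like steps corrected its electronic energies. How high, then, does the step climb? Values are gas-phase electronic energy, measured from the starting form. The step has a barrier that comes to 6.2 kcal/mol. The barrier comes from a single initial conformer. Counted from the start, the final form is 21.0 kcal/mol lower. That final form sits behind a return barrier of 27.2 kcal/mol.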